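The bonds to make and break can all be read from one line: `CC[N-:2]/[N+:3](C)=[N:8]/C.FC(F)[C:6]#[CH:9]>>CC[N:2]1[N:3](C)[N:8](C)[C:6](C(F)F)=[CH:9]1`. Two bonds have to be made, N8-C6 and N2-C9, and no bond has to come apart completely. What has to give way is multiple bonding: N8-N3 drops to a single bond, and C6-C9 drops to a double bond.

Start with the left-hand molecule as a chemist draws it. It is a chain of three nitrogens. N2 at one end carries the ethyl group and the formal negative charge. N3 in the middle carries a methyl group and the formal positive charge. N8 at the other end carries a methyl group and is double-bonded to N3. The other molecule is a small terminal alkyne: C9 is the end carbon with its hydrogen, and C6 is the inner carbon, carrying the difluoromethyl group.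

N2 and N8 are the two ends of the chain, and C6 and C9 are the two ends of the triple bond, so the chain can bridge across the alkyne. The pairing in this reaction puts N8, a methyl-bearing end, on C6, the carbon with the difluoromethyl group, and N2, the ethyl end, on C9, the carbon with the hydrogen. At the saddle point the reacting atoms N2, N3, N8, C6 and C9 form a ring of five atoms.

The product is a neutral five-membered ring. Going round it, N2 has the ethyl group, N3 and N8 each have a methyl group, C6 has the difluoromethyl group and C9 has the hydrogen. Three nitrogens stand in a row, joined by single bonds, and the one double bond in the ring is C6-C9. The formal charges of the chain are gone in the drawn product. Every group stays on the atom it started on.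

What does it cost to bring the two molecules to that saddle point?

No structure was relaxed in a solvent: each number there rests on single points at the gas-phase geometries and is set against the gas phase; energies are electronic, at B3LYP-D3(BJ)/def2-SVP, the barrier counted from the complex of the two partners; 0.5 kcal/mol or less counts as about the same. The calculation finds a barrier of 11.0 kcal/mol in the gas phase for reaching that saddle point. In acetonitrile the conductor-like model raises the barrier by 0.9 kcal/mol and SMD raises it by 0.4 kcal/mol: the second counts as about the same as in the gas phase. C6 keeps its difluoromethyl group through the step. In toluene the conductor-like model raises the barrier by 0.4 kcal/mol and SMD lowers it by 0.1 kcal/mol: both count as about the same as in the gas phase. Between the two solvents in the conductor-like model the barrier differs by 0.5 kcal/mol, which counts as about the same. Charges are IAO charges. The labelled atoms are the three chain nitrogens N2, N3 and N8 and the two alkyne carbons C6 and C9, with N8-C6 and N2-C9 as the new bonds, N8-N3 dropping to a single bond and C6-C9 dropping to a double bond. Signs aside, the labelled atoms bear 0.23 e less charge at the transition state than at the reactant end of the path. Of every 100 steps computed alike whose labelled atoms bear over 0.10 e less charge, signs aside, at the transition state, acetonitrile in the conductor-like model lowers the barrier in 31, leaves it about the same in 35 and raises it in 34: this step is one of the 34 with the higher barrier; in SMD acetonitrile leaves this step's barrier about the same.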